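A: Start with what sits beside the reacting atoms in `O=[N+]([O-])[C@@H]1[C@@H](C(F)(F)F)[C@@H:3]2[CH:4]=[N:1][C@H:8]1[N:2]=[N:7]2>>O=[N+]([O-])[C@@H]1[C@@H](C(F)(F)F)[CH:3]=[CH:4][N:1]=[CH:8]1.[N:7]#[N:2]`. C3 and C8 are the bridgeheads. The carbon next to C3 carries the trifluoromethyl group, and the carbon next to C8 carries the nitro group.

B: What joins the two bridgeheads?

A: Three bridges: N7 and N2 in one, C4 and N1 in a second, and the two substituted carbons in the third.

B: Which bonds have to change?

A: C3-N7 breaks and N2-C8 breaks. N7-N2 rises to a triple bond. C3-C4 rises to a double bond, C8-N1 rises to a double bond, and N1-C4 drops to a single bond.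

B: And the groups themselves?

A: As drawn, the nitro and trifluoromethyl groups stay on their carbons in `O=[N+]([O-])[C@H]1C=NC=C[C@@H]1C(F)(F)F`, and `N#N` leaves. The step drawn here, read from left to right, is a retro-Diels-Alder loss of dinitrogen from the bridged adduct of an azine and an alkene or allene.

B: How high is the barrier, then, and how far does its number differ from level to level?

A: The saddle point and the minima on both sides were optimised at B3LYP-D3(BJ)/def2-SVP, and every other level here is a single point on those geometries. Unless something else is named, barriers are counted from the reactant at its lowest located minimum and given in electronic energy, in the gas phase, at B3LYP-D3(BJ)/def2-SVP. The calculation gives a 7.0 kcal/mol barrier at B3LYP-D3(BJ)/def2-SVP in the gas phase, in electronic energy, above the reactant at its lowest located minimum.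

B: What about the step as a whole?

A: For the whole step, it has a reaction energy of -32.5 kcal/mol at B3LYP-D3(BJ)/def2-SVP in the gas phase, in electronic energy, between the separate, relaxed molecules of the two sides.

B: Now take M06-2X/def2-TZVP. What does it give for this saddle point?

A: That single point yields a 9.2 kcal/mol barrier at M06-2X/def2-TZVP//B3LYP-D3(BJ)/def2-SVP in the gas phase, in electronic energy, above the reactant at its lowest located minimum. In electronic energy in the gas phase, the change from B3LYP-D3(BJ)/def2-SVP to M06-2X/def2-TZVP//B3LYP-D3(BJ)/def2-SVP raises the barrier, counted from the reactant at its lowest located minimum, by 2.2 kcal/mol. For the whole step, the same level has a reaction energy of -37.9 kcal/mol at M06-2X/def2-TZVP//B3LYP-D3(BJ)/def2-SVP in the gas phase, in electronic energy, between the separate, relaxed molecules of the two sides.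

B: And PBE0-D3(BJ)/def2-SVP?

A: For the whole step, it has a reaction energy of -24.3 kcal/mol at PBE0-D3(BJ)/def2-SVP//B3LYP-D3(BJ)/def2-SVP in the gas phase, in electronic energy, between the separate, relaxed molecules of the two sides. For the saddle point, this single point yields a 10.7 kcal/mol barrier at PBE0-D3(BJ)/def2-SVP//B3LYP-D3(BJ)/def2-SVP in the gas phase, in electronic energy, above the reactant at its lowest located minimum. In electronic energy in the gas phase, the change from B3LYP-D3(BJ)/def2-SVP to PBE0-D3(BJ)/def2-SVP//B3LYP-D3(BJ)/def2-SVP raises the barrier, counted from the reactant at its lowest located minimum, by 3.7 kcal/mol.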